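The bonds to be made in `C1CC([C:6]#[N+:3][S-:9])C1.CC(C)(C)[C:2]#[CH:1]>>CC(C)(C)[c:2]1[c:6](C2CCC2)[n:3][s:9][cH:1]1` are C6-C2 and S9-C1. No bond breaks outright: C6-N3 and C2-C1, each drawn triple on the left, stay in place as ring bonds on the right. On the left, N3 bears the formal positive charge and S9 the formal negative one, while C6 carries the cyclobutane ring, C2 the tert-butyl group and C1 a hydrogen. On the right, C6, N3, S9, C1 and C2 make up a five-membered ring. As drawn, from left to right, this step is a 1,3-dipolar cycloaddition of a nitrile sulfide to an alkyne.

The saddle point of this step and the minima on both sides were optimised at B3LYP-D3(BJ)/def2-SVP, and every other level named below is a single point on those geometries. What does going from the geometry's own level to each of the others do to the barrier? How high is the barrier at each level? What reaction energy does each level give? Energies are given in electronic energy at B3LYP-D3(BJ)/def2-SVP in the gas phase, unless something else is named, and a barrier is counted from the separated molecules.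

The shifts come first. Going from B3LYP-D3(BJ)/def2-SVP to B3LYP/6-31G(d)//B3LYP-D3(BJ)/def2-SVP, in electronic energy in the gas phase, raises the barrier, counted from the separated molecules, by 9.1 kcal/mol. Then, on the same basis set, going from B3LYP-D3(BJ)/def2-SVP to M06-2X/6-31G(d)//B3LYP-D3(BJ)/def2-SVP, in electronic energy in the gas phase, raises the barrier, counted from the separated molecules, by 4.8 kcal/mol. Next the basis set changes: going from B3LYP-D3(BJ)/def2-SVP to M06-2X/def2-TZVP//B3LYP-D3(BJ)/def2-SVP, in electronic energy in the gas phase, raises the barrier, counted from the separated molecules, by 6.7 kcal/mol. With the basis set of the geometry's own level in place again, going from B3LYP-D3(BJ)/def2-SVP to PBE0-D3(BJ)/def2-SVP//B3LYP-D3(BJ)/def2-SVP, in electronic energy in the gas phase, moves the barrier, counted from the separated molecules, by 0.2 kcal/mol, which counts as about the same. The last level in the sequence remains: going from B3LYP-D3(BJ)/def2-SVP to ωB97M-V/def2-TZVP//B3LYP-D3(BJ)/def2-SVP, in electronic energy in the gas phase, raises the barrier, counted from the separated molecules, by 4.5 kcal/mol.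

Now the barriers themselves, in the same sequence of levels. With the saddle point and the minima on both sides kept as optimised at B3LYP-D3(BJ)/def2-SVP, the barrier in electronic energy above the separated molecules in the gas phase comes to 11.0 kcal/mol at B3LYP-D3(BJ)/def2-SVP, 20.1 kcal/mol at B3LYP/6-31G(d), 15.8 kcal/mol at M06-2X/6-31G(d), 17.6 kcal/mol at M06-2X/def2-TZVP, 10.7 kcal/mol at PBE0-D3(BJ)/def2-SVP and 15.5 kcal/mol at ωB97M-V/def2-TZVP.

The two sides of the step remain to be set against each other. At the start stands a reaction energy of -77.1 kcal/mol in electronic energy between the separate, relaxed molecules of the two sides at B3LYP-D3(BJ)/def2-SVP in the gas phase. The single points then give a reaction energy of -66.6 kcal/mol in electronic energy between the separate, relaxed molecules of the two sides at B3LYP/6-31G(d)//B3LYP-D3(BJ)/def2-SVP in the gas phase. Next in the sequence comes a reaction energy of -78.6 kcal/mol in electronic energy between the separate, relaxed molecules of the two sides at M06-2X/6-31G(d)//B3LYP-D3(BJ)/def2-SVP in the gas phase. The change of basis set brings a reaction energy of -75.2 kcal/mol in electronic energy between the separate, relaxed molecules of the two sides at M06-2X/def2-TZVP//B3LYP-D3(BJ)/def2-SVP in the gas phase. The calculation then has a reaction energy of -87.6 kcal/mol in electronic energy between the separate, relaxed molecules of the two sides at PBE0-D3(BJ)/def2-SVP//B3LYP-D3(BJ)/def2-SVP in the gas phase. The sequence closes with a reaction energy of -82.1 kcal/mol in electronic energy between the separate, relaxed molecules of the two sides at ωB97M-V/def2-TZVP//B3LYP-D3(BJ)/def2-SVP in the gas phase.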